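`[Pd+:2]([c:6]1c(C([NH2:1])=O)c2-c(n1)n([C@H]1[C@H]([C@@H]([C@H](COC(C(C)C)=O)O1)O)O)cnc2N)(<-[P:8](C(C)(C)C)(C(C)(C)C)C)<-[OH:5][B-:7]([OH:4])(O)[c:3]1ccc(F)cc1`

A fluorophenyl group sits on boron B7 through C3, and a heteroaryl group sits on palladium Pd2 through C6. The step is drawn here. `[Pd+:2]([c:6]1c(C([NH2:1])=O)c2-c(n1)n([C@H]1[C@H]([C@@H]([C@H](COC(C(C)C)=O)O1)O)O)cnc2N)(<-[P:8](C(C)(C)C)(C(C)(C)C)C)<-[OH:5][B-:7]([OH:4])(O)[c:3]1ccc(F)cc1>>[Pd:2](<-[P:8](C(C)(C)C)(C)C(C)(C)C)([c:6]1nc2-c(c(ncn2[C@H]2[C@H]([C@H](O)[C@@H](O2)COC(=O)C(C)C)O)N)c1C([NH2:1])=O)([c:3]1ccc(F)cc1)<-[OH:5][B:7](O)[OH:4]` The step is an aryl transfer from boron to palladium (a transmetalation). Pd2-C3 forms and C3-B7 breaks. At the start C3 is bound to B7 and already reaches the fourth site on Pd2. The phosphine is di-tert-butylmethylphosphine, bound through P8. The oxygen O5 links B7 to Pd2, and the drawing places a positive charge on palladium and a negative charge on boron. The heteroaryl also carries a primary amide on the ring carbon beside C6, and a sugar ring bearing an ester. OrbMol v2 (a neural network potential) supplied energies and coordinates. Both end points and the saddle point between them come from that one treatment. This is one step of the cycle, from a complex taken as already formed.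

Working from the drawing alone, the forecaster read palladium as a square-planar centre holding C6, P8, O5 and the ipso carbon C3, and judged that much of the organisation cost had been paid, since the ring through Pd2, O5, B7 and C3 was already closed, leaving a modest barrier for C3 to slide from boron onto palladium. The forecaster weighed C3 ending opposite the strongly donating phosphine, and the fluoroaryl being somewhat less nucleophilic than plain phenyl, against an electron-rich tetrahedral borate and a formally cationic metal, which seemed to let charge flow readily from the C3-B7 bond to Pd2. In the forecaster's view the charge-separated start collapsed to a neutral diaryl palladium carrying neutral boric acid, gaining a strong palladium-carbon bond and relieving charge separation in the gas phase. O5 was taken to become a weak donor, though it sat opposite C6 and was perhaps helped by hydrogen bonding, while B7 was thought to regain planarity and some oxygen pi donation, and the whole step was pictured as clearly downhill. At the transition state the forecaster saw the aryl bridging palladium and boron, with Pd2-C3 already not far above its final value and C3-B7 stretched part of the way. An exothermic step suggested an early saddle point to the forecaster, yet the bridge geometry seemed to keep both contacts moderate.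

The calculation then takes over from the forecast. The potential mimics ωB97M-V with def2-TZVPD. All energies below stand on one footing. Gas-phase electronic energy is meant, counted from the starting minimum. The path makes a climb of 11.1 kcal/mol to the saddle point. The barrier belongs to one initial conformer. The guess of 9.0 kcal/mol for the barrier turned out 2.1 kcal/mol too low. The end lies 1.3 kcal/mol above the start, and the saddle point sets a barrier of 9.8 kcal/mol for the way back. The guess for end minus start, -15.0 kcal/mol, was 16.3 kcal/mol too low.

At the saddle point C3 stands opposite P8, and O5 opposite C6. Pd2-C3 is 2.34 Å in the form it leaves, 2.15 Å at the saddle point and 2.05 Å in the form it reaches. For the forming bond at the transition state the forecast stood at 2.20 Å, 0.05 Å too long. C3-B7 passes from 1.66 Å in the form it leaves to 2.04 Å at the transition state. The forecast of 1.85 Å for the breaking bond at the saddle point ended up 0.19 Å too short. In the form it leaves the total of the angles between the oxygens at B7 is 329°, at the saddle point 344°, in the form it reaches 360°. Pd2-C6 stays at 1.96 Å throughout, and Pd2-P8 measures 2.33 Å at the saddle point, against 2.29 Å in the form it leaves and 2.39 Å in the form it reaches. The angle C6-Pd2-O5 moves from 171° through 168° at the transition state to 171°. H1 belongs to the amide nitrogen, and O4 is a hydroxyl oxygen on B7. The distance H1···O4 is 2.3 Å in the transition state, against 2.4 Å in the form it leaves and 2.9 Å in the form it reaches.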